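Let us put the step on the board: `CC[N+:1](=[CH2:4])[O-:8].COC(=O)C[C:6](C)=[CH2:3]>>CC[N:1]1[CH2:4][C@:6](C)(CC(=O)OC)[CH2:3][O:8]1`. On the left, N1 carries the ethyl group and a formal positive charge. It is joined to O8, which has a formal negative charge, and it has a double bond to the methylene carbon C4. In the other molecule, C6 carries a methyl group and a methylene bearing the methyl ester, while C3 is a bare methylene end.

As drawn, from left to right, this step is a 1,3-dipolar cycloaddition of a nitrone to an alkene.

Two bonds form, C4-C6 and O8-C3, and C4-N1 and C6-C3 each drop to a single bond. C6 becomes a quaternary carbon in the product. The saddle point we want is the exo one, with its reacting atoms in a ring of five.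

What should we write down before any numbers? The forecaster judged the alkene to be electronically unactivated. It reasoned that the quaternary carbon forming at C6 should raise the barrier, and it reasoned that the open methylene end at C4 should lower it. The forecaster argued that pi bonds are traded for sigma bonds and that the nitrogen-oxygen bond stays intact. That exchange should release plenty of energy, and the quaternary carbon should trim the release somewhat.

Now we need a convention: the level is ωB97M-V/def2-TZVP//B3LYP-D3(BJ)/def2-SVP in the gas phase, the energies are given in electronic energy and a barrier is counted from the separated molecules, unless something else is named. On that footing the calculation gives a barrier of 14.4 kcal/mol above the separated molecules, in electronic energy at ωB97M-V/def2-TZVP//B3LYP-D3(BJ)/def2-SVP in the gas phase. The blind forecast of 18.0 kcal/mol for the barrier in electronic energy above the separated molecules at ωB97M-V/def2-TZVP//B3LYP-D3(BJ)/def2-SVP in the gas phase was 3.6 kcal/mol too high.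

Let us climb the ladder of energies from this bare value. Zero-point energy is the vibrational energy that a molecule keeps even in its lowest state. With that term in place we have a barrier of 16.0 kcal/mol above the separated molecules, in electronic energy with zero-point energy at ωB97M-V/def2-TZVP//B3LYP-D3(BJ)/def2-SVP in the gas phase. The next rung holds a barrier of 15.2 kcal/mol above the separated molecules, in enthalpy at ωB97M-V/def2-TZVP//B3LYP-D3(BJ)/def2-SVP in the gas phase. Free energy in the harmonic treatment brings us to a barrier of 30.2 kcal/mol above the separated molecules, in free energy (harmonic, 1 atm) at ωB97M-V/def2-TZVP//B3LYP-D3(BJ)/def2-SVP in the gas phase. Treating the low modes after Grimme, we arrive at a barrier of 30.2 kcal/mol above the separated molecules, in free energy (low modes after Grimme, 1 atm) at ωB97M-V/def2-TZVP//B3LYP-D3(BJ)/def2-SVP in the gas phase. On the molar standard state, with those low modes kept, we land on a barrier of 28.3 kcal/mol above the separated molecules, in free energy (low modes after Grimme, 1 M) at ωB97M-V/def2-TZVP//B3LYP-D3(BJ)/def2-SVP in the gas phase. Its harmonic counterpart is a barrier of 28.3 kcal/mol above the separated molecules, in free energy (harmonic, 1 M) at ωB97M-V/def2-TZVP//B3LYP-D3(BJ)/def2-SVP in the gas phase.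

Now the zero of the count. So far every barrier has started from the separated molecules. The reactant end of the path is a minimum of its own, the complex of the two partners. Counting from that minimum, we have a barrier of 21.1 kcal/mol above the complex of the two partners, in electronic energy at ωB97M-V/def2-TZVP//B3LYP-D3(BJ)/def2-SVP in the gas phase. The same zero in the molar free energy with Grimme's low modes gives a barrier of 23.9 kcal/mol above the complex of the two partners, in free energy (low modes after Grimme, 1 M) at ωB97M-V/def2-TZVP//B3LYP-D3(BJ)/def2-SVP in the gas phase.

Where does the step lead? We find a -32.2 kcal/mol reaction energy between the separate, relaxed molecules of the two sides, in electronic energy at ωB97M-V/def2-TZVP//B3LYP-D3(BJ)/def2-SVP in the gas phase. The blind forecast of -30.0 kcal/mol for the reaction energy in electronic energy between the separate, relaxed molecules of the two sides at ωB97M-V/def2-TZVP//B3LYP-D3(BJ)/def2-SVP in the gas phase was 2.2 kcal/mol too high. We also have a -25.4 kcal/mol reaction energy between the minima at the two ends of the path, in electronic energy at ωB97M-V/def2-TZVP//B3LYP-D3(BJ)/def2-SVP in the gas phase. We note a -19.4 kcal/mol reaction energy between the minima at the two ends of the path, in electronic energy at B3LYP-D3(BJ)/def2-SVP in the gas phase.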